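`CS[C:7]([O:6][C@H:9](C#N)[CH2:2]C)=[S:3]`

A cyano group stands on C9 and a methyl group on C2, the two adjacent carbons that react in the step `CS[C:7]([O:6][C@H:9](C#N)[CH2:2]C)=[S:3]>>C/[CH:2]=[CH:9]\C#N.CS[C:7](=[O:6])[SH:3]`. As drawn, from left to right, this step is a Chugaev elimination. The reactant `C[CH2:2][C@@H:9](C#N)[O:6][C:7](=[S:3])SC` is a dithiocarbonate ester: C7 carries a methylthio group, the doubly bonded S3 and O6, and O6 links C7 to C9. Besides the cyano group and O6, C9 bears one hydrogen and C2, and it is drawn as a stereocentre. C2 bears the methyl group, H2 and a second hydrogen. The product side holds two molecules. One, `C/[CH:2]=[CH:9]\C#N`, is an unsaturated nitrile in which C2 and C9 each carry one hydrogen. The other, `CS[C:7](=[O:6])[SH:3]`, is a dithiocarbonate with a carbonyl group and a thiol group at C7. All three molecules are drawn neutral. H2 passes from C2 to S3: H2-S3 is the new bond on the product side, and H2-C2 is gone. C9-O6 breaks, which parts the two product molecules. C2-C9 rises to a double bond. O6-C7 rises to a double bond, and C7-S3 drops to a single bond. One set of geometries, optimised at B3LYP-D3(BJ)/def2-SVP, serves both levels; the comparison is of electronic energies in the gas phase; by reaction energy is meant the difference between the separate, relaxed molecules of the two sides. This step's reaction energy is 6.2 kcal/mol at B3LYP-D3(BJ)/def2-SVP and 5.3 kcal/mol at ωB97M-V/def2-TZVP; the shift is -0.9 kcal/mol. In this class, with 224 steps counted, the shift has a median of -2.2 kcal/mol, eight of ten from -3.4 kcal/mol to -0.6 kcal/mol; among those counted, this step lies inside that span. On a further step of the class, the class's rule gives that step's reaction energy at ωB97M-V/def2-TZVP as the one at B3LYP-D3(BJ)/def2-SVP less 2.2 kcal/mol, usually to within 1.6 kcal/mol, that span's farthest reach from its median; the margin tells how well the one level can stand in for the other in this class, not how accurate either is; a margin of more than half the median (1.6 kcal/mol on 2.2 kcal/mol) leaves the sign of the shift settled in eight cases of ten and its size open between -3.4 kcal/mol and -0.6 kcal/mol: what carries over is which way, not how far. Applied to this step, the rule turns 6.2 kcal/mol into 4.0 kcal/mol (less 2.2 kcal/mol); at ωB97M-V/def2-TZVP the calculation gives 5.3 kcal/mol; the two values lie 1.3 kcal/mol apart, inside the margin; taken over unchanged, the value at B3LYP-D3(BJ)/def2-SVP would lie 0.9 kcal/mol from the one at ωB97M-V/def2-TZVP: closer than the rule's estimate.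

How often such an estimate holds was counted on some computed cases of the class; for further cases it may hold less often.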